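Bonds to account for in `C[SiH:9](C)[C:3](c1ccc(Br)cc1)=[O:7]>>C[SiH:9](C)[O:7][C:3]c1ccc(Br)cc1`: Si9-O7 forms and Si9-C3 breaks. As drawn, from left to right, this step is a 1,2-shift of silicon from carbon to oxygen in an acylsilane. In the reactant, C3 is a carbonyl carbon, double-bonded to O7 and also carrying Si9 and a benzene ring. That ring has a bromine para to C3. Si9 has four neighbours: two methyl groups, one hydrogen and C3. O7 is bonded to C3 alone. The new bond joins two atoms that in the reactant are each attached to C3. In the product, O7 bridges Si9 and C3, and C3-O7 drops to a single bond. C3 has two neighbours there, O7 and the benzene ring, and bears no hydrogen: a divalent carbon, a carbene as drawn. Counting neighbours, O7 goes from one to two and C3 from three to two. Bond count at C3 is four in the reactant, with the double bond counted twice, and two in the product. Both species are drawn neutral, with no formal charge on any atom. The barriers told here are electronic energies, all at B3LYP-D3(BJ)/def2-SVP; a barrier is counted from the reactant at its lowest located minimum; the geometries are those optimised in the gas phase, and a solvent model enters by single-point energies on them. This step's barrier stands at 36.0 kcal/mol in the gas phase and at 36.7 kcal/mol in a conductor-like polarizable continuum model of toluene: a change of +0.7 kcal/mol. Looking at all 105 counted steps of this class, the barrier shifts by a median of +0.5 kcal/mol, in eight of ten steps by +0.1 kcal/mol to +0.9 kcal/mol; this step is one of the counted; it lies within that span. If a further step of this class is in question, to get the barrier in the conductor-like model of toluene, add 0.5 kcal/mol to the one in the gas phase, the margin being 0.4 kcal/mol (so far does the span reach from its median); the margin tells how well the one medium's barrier can stand in for the other's, nothing on the continuum model's accuracy; at 0.4 kcal/mol the margin is over half of the median's 0.5 kcal/mol: the rule says which way the barrier shifts rather than how far. Taking this step as the case, 36.0 kcal/mol plus 0.5 kcal/mol is 36.5 kcal/mol, while the conductor-like model of toluene gives 36.7 kcal/mol, a distance of 0.2 kcal/mol, inside the margin; without the 0.5 kcal/mol of the rule the gap is 0.7 kcal/mol.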